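Reaction as drawn: `[H]/[N:3]=[CH:5]/C.C[CH:9](C)[CH2:2][OH:8]>>C[CH:5]([NH2:3])[CH:9](C)C.[O:8]=[CH2:2]`. Groups first: the two molecules are an imine and a primary alcohol. In the imine, carbon C5 carries one methyl group and one hydrogen, and nitrogen N3 carries one hydrogen. In the alcohol, O8 carries the hydroxyl hydrogen H8 and is bonded to the methylene carbon C2, and C2 is bonded to C9, which bears two methyl groups and one hydrogen. A carbon-carbon bond forms, a hydrogen-nitrogen bond forms, a carbon-carbon bond breaks, a hydrogen-oxygen bond breaks, a carbon-oxygen single bond becomes a double bond and a carbon-nitrogen double bond becomes a single bond: this pattern the step shares with the other members of its class, steps that start from two molecules, all from a public data set, all recomputed at one level. For the class it counts which bonds change and which of them share an atom, nothing else in the molecules; no member has more than 10 non-hydrogen atoms.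

Now the same changes by label. Two bonds break and two form, in two pairs that each share an atom. O8-H8 breaks and H8-N3 forms, with H8 the shared atom. C9-C2 breaks and C9-C5 forms, with C9 the shared atom. C2-O8 rises to a double bond, and C5-N3 drops to a single bond. At the saddle point the reacting atoms form a ring of six atoms: C9, C5, N3, H8, O8 and C2. New in the amine `C[CH:9](C)[CH:5](C)[NH2:3]` is the bond that joins the two carbon skeletons: C5 now bears nitrogen, a methyl group, one hydrogen and C9, and N3 bears two hydrogens. The other product, `[CH2:2]=[O:8]`, is formaldehyde, with C2 and O8 joined by the new double bond.

In this class two molecules meet at the saddle point; its barriers here are measured from the separated molecules, at B3LYP-D3(BJ)/def2-SVP, on that level's own geometries and harmonic frequencies, each gas ideal at 1 atm, 298.15 K. From electronic to Gibbs free energy a barrier adds three changes: zero-point energy, thermal enthalpy, and entropy times minus the temperature. In free energy the barrier of this step reads 70.1 kcal/mol, in electronic energy 58.1 kcal/mol: they differ by the correction, +12.0 kcal/mol. By itself the entropy term is +13.0 kcal/mol: two molecules that moved freely are one unit at the saddle point, and that motion is now vibration. +11.1 kcal/mol is the median correction over 129 of the class's steps, and +9.9 kcal/mol to +12.4 kcal/mol holds four in five of them; the step told here lies inside that range. With 11.1 kcal/mol added, the electronic barrier met the barrier in free energy within 1.3 kcal/mol in at least four of five counted steps; the same serves for a further step of the class. 58.1 kcal/mol plus 11.1 kcal/mol makes 69.2 kcal/mol; computed: 70.1 kcal/mol; the gap, 0.9 kcal/mol, lies inside the margin.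

How often such an estimate holds was counted on some computed cases of the class; for further cases it may hold less often.

On the same geometries the more reliable ωB97M-V/def2-TZVP gives this step an electronic barrier of 69.7 kcal/mol.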